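In `O=[N+]([O-])c1cccc([C:2]2=[CH:1][CH:6]=[CH:8][CH2:5][S:9]2)c1>>O=[N+]([O-])c1cccc([C:2](/[CH:1]=[CH:6]\[CH:8]=[CH2:5])=[S:9])c1`, the reactant is a six-membered ring of five carbons and one sulfur, and the aryl group on C2 is a phenyl ring with a nitro group meta to its point of attachment. As drawn, from left to right, this step is a six-electron ring opening of a 2H-thiopyran, in which the bond from sulfur to the saturated ring carbon breaks, to an open-chain thiocarbonyl compound with a cis middle double bond. C2 bears this aryl group, has a single bond to S9 and a double bond to C1. From C1 the ring continues through a single bond to C6, and C6 is joined to C8 by the second double bond of the ring. C1, C6 and C8 each bear one hydrogen. C5 is the ring's methylene carbon: it bears two hydrogens and stands between C8 and S9. S9 bears no substituent and has two single bonds, one to C2 and one to C5. As drawn, S9-C5 breaks and the ring opens. S9-C2 rises to a double bond, and C1-C2 drops to a single bond. C6-C1 rises to a double bond, and C8-C6 drops to a single bond. C5-C8 rises to a double bond. In the product, C2 is a thiocarbonyl carbon bearing the aryl group and the open chain, S9 is a terminal atom bound to C2 alone, and C5 is a terminal methylene end. Gas phase, electronic energies, barriers from the reactant at its lowest located minimum; the geometries come from B3LYP-D3(BJ)/def2-SVP. This step's barrier reads 26.6 kcal/mol at B3LYP-D3(BJ)/def2-SVP and 33.7 kcal/mol at ωB97M-V/def2-TZVP, a move by +7.1 kcal/mol. Its class, 290 steps computed alike, has a median of +8.0 kcal/mol for that change, with eight of ten from +7.2 kcal/mol to +8.5 kcal/mol: this step lies under the lower end of that span. The class's median added to the barrier at B3LYP-D3(BJ)/def2-SVP estimates the barrier at ωB97M-V/def2-TZVP for a next step computed alike, 0.8 kcal/mol being the allowance: it held in eight of ten or more of these steps. This step's own barriers, 26.6 kcal/mol at B3LYP-D3(BJ)/def2-SVP and 33.7 kcal/mol at ωB97M-V/def2-TZVP, differ by 7.1 kcal/mol; the class's median added gives a sum of 34.6 kcal/mol, 0.9 kcal/mol away: outside the allowance. This step is one of the 290 steps counted.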